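The reactant is `CC[CH2:3][N:8]1C[CH2:5]1`, a propyl chain on the nitrogen of a three-membered ring made of N8 and two carbons. With labels on the reacting atoms it reads `CC[CH2:3][N:8]1C[CH2:5]1`. C3 is the chain carbon bonded to N8, and it carries H3. C5 is a ring carbon, also bonded to N8, and it carries H5.

What leaves, and what stays? The products are `[H][H]` and `CC[CH-:3][N+:8]1=[CH:5]C1`. C3-H3 breaks and C5-H5 breaks, and H3-H5 forms, so the two hydrogen atoms depart as one molecule from two carbons that both sit on N8. In the drawing of the product C3 bears a negative formal charge, N8 a positive one, and the bond from N8 to C5 is drawn double inside the ring.

How high is the climb for giving up two carbon-hydrogen bonds in exchange for one bond between hydrogens? A convention comes before the energies: what follows is electronic energy at ωB97M-V/def2-TZVP on geometries from B3LYP-D3(BJ)/def2-SVP in the gas phase wherever nothing else is named, with each barrier counted from the minimum at the reactant end of the path. For this reaction the calculation finds a barrier of 88.2 kcal/mol in electronic energy above the minimum at the reactant end of the path at ωB97M-V/def2-TZVP//B3LYP-D3(BJ)/def2-SVP in the gas phase.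

Where does the path end? On the product side stands a reaction energy of 76.7 kcal/mol in electronic energy between the minima at the two ends of the path at ωB97M-V/def2-TZVP//B3LYP-D3(BJ)/def2-SVP in the gas phase. As for the place of the top along the path, the saddle point is late.

What could have been said about this barrier from related reactions alone? That needs a set of them and a statement of what makes them one set.

The class is defined by the bonds that form, break and change their bond order (H3-H5 forms, C3-H3 and C5-H5 break, and C3-N8 changes its bond order), by one reactant molecule and by the data set of Grambow, Pattanaik and Green, computed anew at B3LYP-D3(BJ)/def2-SVP; nothing else is shared by rule. The numbers of the class are counted over 35 of the reactions of this class from the data set of Grambow, Pattanaik and Green that we have computed anew, each with a path of our own that joins its two ends.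

Where do the barriers of that set lie? The calculations yield a median barrier of the class of 89.1 kcal/mol in electronic energy above the minimum at the reactant end of the path. Toward the upper end of the spread stands a 90th-percentile barrier of the class of 92.9 kcal/mol.

What does the card say for the present case when this case is left out of the count? Here the class card's estimate of 89.1 kcal/mol for the barrier in electronic energy above the minimum at the reactant end of the path at ωB97M-V/def2-TZVP//B3LYP-D3(BJ)/def2-SVP in the gas phase, made without this reaction, came out 0.9 kcal/mol too high.

How reliable is such an estimate across the set? Testing the card against its own members gives a mean absolute error of 5.1 kcal/mol for the card's own estimate of the barrier in electronic energy (the median of the other members), each member left out in turn. Counted another way, for 49% of the members the left-out estimate lies within two kcal/mol of the calculated barrier.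

Now the geometry at the top. How far have the three reacting bonds moved there? The optimised saddle point shows 0.90 Å for H3-H5 and 2.01 Å for C3-H3 and 1.68 Å for C5-H5 at the transition state. Of the two breaking bonds, C3-H3 at the transition state, 2.01 Å, is longer than C5-H5, 1.68 Å.

Length alone does not tell how far a bond has changed, and for that a second convention is wanted: bond orders are Wiberg bond orders in the IAO basis, at B3LYP-D3(BJ)/def2-SVP. By that measure, at the transition state, C5-H5 and H3-H5 are about equally far along.

What lengths does the set offer for comparison? For the ring-side bond the card holds a median C5-H5 length of 1.72 Å at the transition states of the class and a 10th-percentile C5-H5 length of 1.67 Å. For the chain-side bond it holds a 10th-percentile C3-H3 length of 1.73 Å.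

How near did the card come for the bonds of this reaction? For the new bond, the class card's estimate of 0.90 Å for H3-H5 at the transition state, made without this reaction, came out exactly right. For the bond at the ring carbon, the class card's estimate of 1.72 Å for C5-H5 at the transition state, made without this reaction, came out 0.04 Å too long. For the bond at the chain carbon, the class card's estimate of 1.88 Å for C3-H3 at the transition state, made without this reaction, came out 0.13 Å too short.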